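`c1ccc([N-:2][N+:6]#[CH:4])cc1.FC(F)(F)C[C:9]#[CH:7]>>FC(F)(F)C[c:9]1[cH:4][n:6][n:2](-c2ccccc2)[cH:7]1`

`Cl[C:4]#[N+:6][N-:2]c1ccccc1.FC(F)(F)C[C:9]#[CH:7]>>FC(F)(F)C[c:9]1[c:4](Cl)[n:6][n:2](-c2ccccc2)[cH:7]1`

One class holds both reactions shown: taken from left to right as drawn, either one is a 1,3-dipolar cycloaddition of a nitrile imine to an alkyne.

The one change between the two structures is the group on C4: a hydrogen atom in the hydrogen member, a chlorine atom in the chloro member. On the left-hand side of each reaction stand two molecules. One is the nitrile imine, a chain of C4, N6 and N2, with C4 triply bonded to N6, a formal positive charge on N6, a formal negative charge on N2, and a phenyl group on N2. The other is an alkyne, with C9 triply bonded to C7; C7 carries a hydrogen atom and C9 a trifluoroethyl group. On the right-hand side of each reaction stands one molecule, a five-membered ring of C4, N6, N2, C7 and C9 that carries these groups. For both members the right-hand side has two bonds that the left-hand side has not: C4-C9 and N2-C7. No bonded pair of atoms comes apart: C4-N6 and C9-C7, triple bonds on the left-hand side, stand as ring bonds on the right-hand side, and the formal charges are gone. The group that is changed sits on C4 on both sides, directly on an atom whose bonds change: on the left-hand side at the end of the chain, on the right-hand side in the ring between N6 and C9.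

Only the medium changes; the reaction energies stay electronic and at B3LYP-D3(BJ)/def2-SVP; both reaction energies are defined alike: the difference between the separate, relaxed molecules of the two sides, with the left-hand side subtracted; which member has the lower, that is the more negative, reaction energy is said only for differences above 1.0 kcal/mol; structures are not part of the comparison: reactants and products are the gas-phase ones in both media. In the gas phase the reaction energy of the hydrogen member is -109.7 kcal/mol and that of the chloro member -115.8 kcal/mol; the two differ by 6.1 kcal/mol, with the chloro member the lower. In a conductor-like polarizable continuum model of toluene, -108.4 kcal/mol is computed as the reaction energy of the hydrogen member, -114.9 kcal/mol as that of the chloro member; the difference comes to 6.5 kcal/mol, and the lower value belongs to the chloro member. Run the chloro member's reaction forwards and the hydrogen member's backwards, on paper: the energy of that exchange is the chloro member's reaction energy less the hydrogen member's. The shifts from the gas phase to the conductor-like model of toluene are +1.3 kcal/mol (the hydrogen member) and +0.9 kcal/mol (the chloro member); with its sign, the difference is -6.1 kcal/mol before and -6.5 kcal/mol after the change, 0.4 kcal/mol apart. The count for this class covers 114 pairs built from 136 reactions: the median sizes are 0.8 kcal/mol for the shift of a reaction energy and 0.3 kcal/mol for the change of a difference; in eight pairs out of ten the change stays at 0.7 kcal/mol or less; a lower member is named in the gas phase in 87 pairs; in the conductor-like model of toluene that member stays lower in 83, gives way in none, and the call is too close in 4; this pair is part of that count. For a pair of the class that was not counted, the difference in the conductor-like model of toluene can be put equal to the one in the gas phase, a rule that is off by 0.7 kcal/mol or less eight times out of ten; the lower member stays the lower in 83 of 87 pairs that can be ranked; one reaction energy alone shifts by 0.8 kcal/mol in the median, at least double the 0.3 kcal/mol of a difference; the accuracy of the continuum model is not what these counts test. In this pair the difference changes by 0.4 kcal/mol, within the rule's 0.7 kcal/mol; in the gas phase as in the conductor-like model of toluene, the lower reaction energy belongs to the chloro member.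

How often such an estimate holds was counted on some computed cases of the class; for further cases it may hold less often.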